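`[CH:2]#[N+:6][O-:5].C=CC(=O)[CH:9]=[CH2:1]`

Both reactions start from the same ketone, `C=CC(=O)C=C`, which has two vinyl groups on its carbonyl carbon, and one of those vinyl groups reacts. The partner is a nitrile oxide, and the group on its carbon C2 is the one thing that varies: hydrogen in `C#[N+][O-]`, bromine in `[O-][N+]#CBr`. The hydrogen member runs as `[CH:2]#[N+:6][O-:5].C=CC(=O)[CH:9]=[CH2:1]>>C=CC(=O)[C@@H:9]1[CH:2]=[N:6][O:5][CH2:1]1`.

Which bonds must change? Two bonds form, C2-C9 and O5-C1, and the reacting atoms close a ring of five atoms in a transition state with the carbonyl group s-cis to the reacting double bond. C9-C1 drops to a single bond, and C2-N6 drops from a triple to a double bond. C9 bears the acyl group, and C1 is the methylene end of the vinyl group. The varied group sits directly on C2, an atom that gains a bond. The new partner of C2 is C9, the atom that carries the acyl group.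

What should a bromine do in that position? The forecaster reasoned that a bromine on C2 would stand across from the acyl group at the forming C2-C9 bond and would feel that group closely. A hydrogen on C2 should present none of this repulsion. The forecaster argued that bromine would withdraw from C2 and lower the filled orbital of the dipole, and that this would weaken its donation into the enone. The forecaster expected the polarizability of bromine to offset part of this. The forecaster concluded that the hydrogen member would have the lower barrier and that a definite gap would separate the two.

The level is ωB97M-V/def2-TZVP//B3LYP-D3(BJ)/def2-SVP in the gas phase and the energies are given in electronic energy, unless something else is named; a barrier is counted from the separated molecules. The blind forecast that the hydrogen member would have the lower barrier does not hold: the barrier in electronic energy above the separated molecules at ωB97M-V/def2-TZVP//B3LYP-D3(BJ)/def2-SVP in the gas phase for the bromo member, 8.4 kcal/mol, is lower than that for the hydrogen member, 12.4 kcal/mol. On the size of the gap, the blind forecast of 2.0 kcal/mol for the gap by which the hydrogen member would lie below the other, both barriers taken in electronic energy above the separated molecules at ωB97M-V/def2-TZVP//B3LYP-D3(BJ)/def2-SVP in the gas phase, came out 6.0 kcal/mol too large. Side by side, the barrier in electronic energy above the separated molecules at ωB97M-V/def2-TZVP//B3LYP-D3(BJ)/def2-SVP in the gas phase of the bromo member lies 4.0 kcal/mol below that of the hydrogen member.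

What happens at the two bonds that form? The change sits on C2. The bonds to ask about are C2-C9 and its partner O5-C1. By bond order is meant the Wiberg bond order in the IAO basis, at B3LYP-D3(BJ)/def2-SVP. O5-C1 and C2-C9 are about equally far along at the transition state of the hydrogen member, and at the transition state of the bromo member, O5-C1 and C2-C9 are about equally far along. Across the bond-order measures, the two members are about the same in the mean share of their change in bond order that the two forming bonds have made, the share of its change in bond order that C2-C9 has made, the share of its change in bond order that O5-C1 has made and the synchronicity, all at the transition state. Along the path, the transition state is early in both members.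

Where does the step end? In `C=CC(=O)[C@@H:9]1[CH:2]=[N:6][O:5][CH2:1]1` and `C=CC(=O)[C@H:9]1[CH2:1][O:5][N:6]=[C:2]1Br` the ring of five atoms is closed, and C2 still bears its group. For the step as a whole, the reaction energy in electronic energy between the separate, relaxed molecules of the two sides at ωB97M-V/def2-TZVP//B3LYP-D3(BJ)/def2-SVP in the gas phase for the bromo member, -54.5 kcal/mol, is lower than that for the hydrogen member, -46.8 kcal/mol.

What do the barriers look like with the method behind the geometries? In that pair, the barrier in electronic energy above the separated molecules at B3LYP-D3(BJ)/def2-SVP in the gas phase for the bromo member, 3.8 kcal/mol, is lower than that for the hydrogen member, 8.6 kcal/mol.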